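The forecaster thought that this one chain would carry a diene at one end and an alkene at the other. I write the step down: `FC(F)(F)[C:1](COC/[CH:9]=[CH:4]/[CH:5]=[CH2:3])=[CH2:8]>>FC(F)(F)[C@:1]12COC[C@@H:9]1[CH:4]=[CH:5][CH2:3][CH2:8]2`. As drawn, from left to right, this step is an intramolecular Diels-Alder reaction.

I read the structures atom by atom. C9, C4, C5 and C3 are the diene. C1 carries the trifluoromethyl group and is doubly bonded to C8. A tether of two methylene groups around an oxygen joins C1 to C9. Two bonds form: C3-C8 and C9-C1. C4-C9, C3-C5 and C8-C1 each drop to a single bond. C5-C4 rises to a double bond. The product, `FC(F)(F)[C@@]12CCC=C[C@H]1COC2`, has a six-membered carbon ring fused to a five-membered ether ring.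

Now the forecast. The forecaster reasoned that the trifluoromethyl group would polarize the alkene. It expected C8 to be the more electrophilic carbon and to pair with C3 earliest. It reasoned that C1 would become quaternary, and it expected C9-C1 to lag behind C3-C8. The forecaster guessed a shorter C3-C8 and a longer C9-C1 at the saddle point. The forecaster reasoned that both forming bonds would still be long there. It concluded that the transition state would be central.

The barrier came next for the forecaster. It reasoned that the intramolecular setting would spare much of the entropy cost. It thought that the trifluoromethyl group would activate the alkene somewhat. It thought that a trans fusion would stretch the short tether and twist the diene. It guessed one value for the barrier on those grounds.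

I turn to the calculation. Its saddle point is the trans one. For C3-C8 the optimised structure has a C3-C8 distance of 2.28 Å at the transition state. The forecast of 2.15 Å for C3-C8 turned out 0.13 Å too short, which counts as a hit.

Next bond, C9-C1: the same structure shows a C9-C1 distance of 2.22 Å. The forecast of 2.45 Å for C9-C1 turned out 0.23 Å too long. C3-C8 at the transition state, 2.28 Å, is longer than C9-C1, 2.22 Å. The forecaster's guess that C3-C8 would be the shorter of the two does not hold.

I want the electrons now. The bond orders are of Wiberg's kind, in the IAO basis and the charges are IAO charges, at B3LYP-D3(BJ)/def2-SVP. How far have the forming bonds come? The calculation has C3-C8 with a bond order of 0.37 at the transition state and C9-C1 with a bond order of 0.32. C3-C8 has covered 36% of the way to its product bond order, and C9-C1 has covered 33% of the way to its product bond order. The two forming bonds have made 35% of their change in bond order on average. The blind forecast that the transition state would be central does not hold: the saddle point is early.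

I check the old framework too. Inside the diene the saddle point has C5-C4 with a bond order of 1.37 at the transition state, C3-C5 with a bond order of 1.53 and C4-C9 with a bond order of 1.48. The alkene end shows C8-C1 with a bond order of 1.49. I note the course of the path: along the path C3-C8 and C9-C1 change together, and along the path the bonds change in one stage.

Energy is what remains. Energies are given in free energy (harmonic, 1 atm) at ωB97M-V/def2-TZVP//B3LYP-D3(BJ)/def2-SVP in the gas phase and a barrier is counted from the reactant at its lowest located minimum, unless something else is named. For the whole step I get a -24.4 kcal/mol reaction energy at ωB97M-V/def2-TZVP//B3LYP-D3(BJ)/def2-SVP in the gas phase, in free energy (harmonic, 1 atm), between the reactant and the product, each at its lowest located minimum. The height of the barrier is my closing question. With the saddle point and the minima on both sides kept as optimised at B3LYP-D3(BJ)/def2-SVP, the barrier in free energy (harmonic, 1 atm) above the reactant at its lowest located minimum in the gas phase comes to 26.2 kcal/mol at B3LYP-D3(BJ)/def2-SVP, 23.7 kcal/mol at PBE0-D3(BJ)/def2-SVP, 31.7 kcal/mol at ωB97X-D/6-311+G(d,p), 29.6 kcal/mol at ωB97X-D/def2-SVP and 30.6 kcal/mol at ωB97M-V/def2-TZVP. The blind forecast of 30.0 kcal/mol for the barrier in free energy (harmonic, 1 atm) above the reactant at its lowest located minimum at ωB97M-V/def2-TZVP//B3LYP-D3(BJ)/def2-SVP in the gas phase turned out 0.6 kcal/mol too low, which counts as a hit.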